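The bonds to make in `[CH:7]#[N+:5][O-:1].O=C1CCC[CH:6]=[C:4]1F>>O=C1CCC[C@@H:6]2[CH:7]=[N:5][O:1][C@:4]12F` are C7-C6 and O1-C4, and nothing has to break outright. The multiple bonds give way instead: C7-N5 drops to a double bond and C6-C4 drops to a single bond. N5-O1 is drawn single on both sides, so I leave it alone here.

Note to self on the partners. `[CH:7]#[N+:5][O-:1]` is a nitrile oxide, a chain of three heavy atoms: C7 bears one hydrogen and is triple-bonded to N5, and N5 is singly bonded to O1. N5 carries a formal plus charge and O1 a formal minus charge. `O=C1CCC[CH:6]=[C:4]1F` is a six-membered ring ketone with one ring double bond, between C6 and C4. C4 carries the fluorine and stands next to the carbonyl carbon. C6 carries one hydrogen, and three methylene groups link it back round to the carbonyl carbon.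

Counting what reacts: three atoms from one partner, C7, N5 and O1, and two from the other, C6 and C4. C7 ends up on C6, and O1 ends up on C4, the fluorine-bearing carbon. At the saddle point the reacting atoms form a ring of five atoms.

The drawn product `O=C1CCC[C@@H:6]2[CH:7]=[N:5][O:1][C@:4]12F` has a new five-membered ring, running C6, C7, N5, O1, C4 and back to C6, fused to the six-membered ring along C6-C4. C7 keeps its hydrogen and is now double-bonded to N5. Both formal charges are gone. C4 now has four neighbours: the fluorine, O1, C6 and the carbonyl carbon. C6 has C7, C4, a methylene carbon and its hydrogen. Both are stereocentres as drawn. The carbonyl group and the three methylene groups come through unchanged as drawn.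

No structure was relaxed in a solvent: each number there rests on single points at the gas-phase geometries and is set against the gas phase; energies are electronic, at B3LYP-D3(BJ)/def2-SVP, the barrier counted from the complex of the two partners; 0.5 kcal/mol or less counts as about the same. The calculation finds for this step a barrier of 17.3 kcal/mol in the gas phase. With the conductor-like model, acetonitrile lowers the barrier by 3.0 kcal/mol; toluene lowers it by 1.4 kcal/mol. With SMD, acetonitrile lowers the barrier by 3.1 kcal/mol; toluene lowers it by 1.1 kcal/mol. The conductor-like model and SMD lie within 0.5 kcal/mol of each other in the barrier, for each solvent. The charges are IAO charges. The labelled atoms are C7, N5 and O1 of the nitrile oxide and C6 and C4 of the ring: C7-C6 and O1-C4 form, C7-N5 drops to a double bond, C6-C4 drops to a single bond, and N5-O1 is drawn single on both sides. The labelled atoms bear 0.12 e less charge, whatever its sign, at the transition state than at the reactant end of the path. Take 100 steps computed alike whose labelled atoms bear over 0.10 e less charge, signs aside, at the transition state: acetonitrile in the conductor-like model lowers the barrier in 31 of them, leaves it about the same in 38 and raises it in 31; this step is among the 31 with the lower barrier; in SMD acetonitrile lowers this step's barrier.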